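In `[H]/N=[CH:7]/[CH2:1][C:8](=[O:3])[NH:6]O` the methylene carbon C1 sits between two unsaturated carbons. On one side is C7, the carbon of the imine group, which also carries a hydrogen. On the other side is C8, the carbonyl carbon, bonded to the oxygen O3 and to the nitrogen N6, which bears a hydrogen and a hydroxyl group.

What must change to reach `[CH2:1]=[C:8]=[O:3]` and `[H]/N=[CH:7]/[NH:6]O`? The nitrogen N6 leaves the carbonyl carbon and ends up on the imine carbon. The bond N6-C7 forms, while C1-C7 breaks and N6-C8 breaks. What remains of the chain is C1, C8 and O3, and in the drawn product C1-C8 rises to a double bond.

Which atoms take part at the saddle point? C1, C7, N6 and C8 form a ring of four atoms there, and O3 stands outside that ring on C8.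

Where were the structures found? The saddle point and the minima on both sides of it were optimised at B3LYP-D3(BJ)/def2-SVP; each further level is a single point on those structures. As for the convention of the energies, barriers are counted from the minimum at the reactant end of the path; unless something else is named they are given in electronic energy, in the gas phase, at B3LYP-D3(BJ)/def2-SVP.

How high is the barrier of this exchange, and what does each level make of it? The answer of the calculations is that with the saddle point and the minima on both sides kept as optimised at B3LYP-D3(BJ)/def2-SVP, the barrier in electronic energy above the minimum at the reactant end of the path in the gas phase comes to 75.8 kcal/mol at B3LYP-D3(BJ)/def2-SVP, 76.2 kcal/mol at B3LYP/def2-SVP, 75.1 kcal/mol at M06-2X/def2-TZVP and 75.9 kcal/mol at ωB97M-V/def2-TZVP.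

What does the step cost between its two ends? The geometry's own level yields a reaction energy in electronic energy between the minima at the two ends of the path at B3LYP-D3(BJ)/def2-SVP in the gas phase that comes to 25.4 kcal/mol. Leaving the dispersion term out, one finds a reaction energy in electronic energy between the minima at the two ends of the path at B3LYP/def2-SVP//B3LYP-D3(BJ)/def2-SVP in the gas phase that comes to 23.8 kcal/mol. The next level delivers a reaction energy in electronic energy between the minima at the two ends of the path at M06-2X/def2-TZVP//B3LYP-D3(BJ)/def2-SVP in the gas phase that comes to 24.3 kcal/mol. The remaining one has a reaction energy in electronic energy between the minima at the two ends of the path at ωB97M-V/def2-TZVP//B3LYP-D3(BJ)/def2-SVP in the gas phase that comes to 25.0 kcal/mol.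

How much of the barrier belongs to the dispersion term? Here, at B3LYP-D3(BJ)/def2-SVP, in electronic energy, the D3(BJ) dispersion term moves the barrier, counted from the minimum at the reactant end of the path, by 0.4 kcal/mol, which counts as about the same.

By how much do the two other levels differ from the geometry's own? For the one, in electronic energy in the gas phase, the change from B3LYP-D3(BJ)/def2-SVP to M06-2X/def2-TZVP//B3LYP-D3(BJ)/def2-SVP moves the barrier, counted from the minimum at the reactant end of the path, by 0.6 kcal/mol, which counts as about the same. For the other, in electronic energy in the gas phase, the change from B3LYP-D3(BJ)/def2-SVP to ωB97M-V/def2-TZVP//B3LYP-D3(BJ)/def2-SVP moves the barrier, counted from the minimum at the reactant end of the path, by 0.1 kcal/mol, which counts as about the same.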